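The reacting end of the azide carries an aryl ring, and the alkyne carries a methyl group on one carbon and a bromine atom on the other: `FC(F)(F)c1ccc([N:3]=[N+:8]=[N-:9])cc1.C[C:7]#[C:1]Br>>C[c:7]1[n:9][n:8][n:3](-c2ccc(C(F)(F)F)cc2)[c:1]1Br`. As drawn, from left to right, this step is a 1,3-dipolar cycloaddition of an azide to an alkyne.

In the azide, three nitrogen atoms form a chain. N3 is bonded to a benzene ring, N8 in the middle carries the formal positive charge, and the terminal N9 carries the formal negative charge and bears no substituent. The trifluoromethyl group stands para to N3, across the benzene ring from the azide chain. The alkyne is a chain of three carbons capped by bromine: a methyl group on C7, a bromine atom on C1, and a triple bond between C7 and C1, so neither alkyne carbon bears hydrogen.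

The two ends of the azide chain meet the two ends of the triple bond. The N3-C1 bond forms between the aryl-bearing nitrogen and the bromine-bearing carbon, and the N9-C7 bond forms between the terminal nitrogen and the methyl-bearing carbon. These are the two new bonds of the step, and none breaks. The central atom N8 takes on no new partner. The product holds a new five-membered triazole ring made of N3, N8, N9, C7 and C1, in which C1-C7, a triple bond in the alkyne, and N8-N9, a double bond in the azide, are ring bonds. In that ring N3 keeps the aryl group, C1 the bromine atom and C7 the methyl group.

Gas phase, electronic energies, barriers from the separated molecules; the geometries come from B3LYP-D3(BJ)/def2-SVP. This step's barrier is 22.6 kcal/mol at B3LYP/def2-SVP and 15.4 kcal/mol at B3LYP-D3(BJ)/def2-SVP: it moves by -7.2 kcal/mol. Among the 125 steps of its class computed alike the median move is -6.6 kcal/mol; between -8.0 kcal/mol and -5.2 kcal/mol lie eight of ten: this step lies inside that span. In eight of ten or more of these steps the class's median, added to the barrier at B3LYP/def2-SVP, gave the barrier at B3LYP-D3(BJ)/def2-SVP to within 1.4 kcal/mol: on a next step of the class computed alike allow for that much. For this step the sum is 16.0 kcal/mol and the barrier at B3LYP-D3(BJ)/def2-SVP 15.4 kcal/mol: 0.6 kcal/mol apart, within the allowance.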